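Here is the step as drawn: `C=[C:8](C)[CH:3](C)[C:1](O)(O)[NH2:2]>>C[CH:3]=[C:1](O)O.C=[C:8](C)[NH2:2]`. The forecaster thought of a four-center rearrangement on seeing it. I read the structures next. C1 carries two hydroxyl groups and the amino group. C3 carries a methyl group and sits between C1 and C8. C8 carries a methyl group and a methylene end. Four bonds are in play. C8-N2 forms. C3-C8 breaks. C1-N2 breaks. C1-C3 rises to a double bond. That list is fixed, and I move on.

The forecaster pictured the nitrogen swinging from C1 across to C8. It judged such a shift through a four-membered ring to be disfavored. It reasoned that the two hydroxyl groups on C1 would loosen C1-N2 only somewhat. It judged C8 an ordinary alkene carbon, so the forming C8-N2 bond would get no strong help. The forecaster expected a barrier above the values of ordinary pericyclic steps. Both partial bonds to nitrogen should be long at the saddle point. C8-N2 should be the longer of the two, since the nitrogen would still be anchored to its origin. Bond making and bond breaking should be roughly balanced, and the forecaster assumed no strong release of energy. It concluded that the transition state would be central. I write that down and open the calculation.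

I need the convention for energies. Energies are given in electronic energy at ωB97M-V/def2-TZVP//B3LYP-D3(BJ)/def2-SVP in the gas phase, unless something else is named, and a barrier is counted from the minimum at the reactant end of the path. I take the overall energy of the step now. The calculation gives a reaction energy in electronic energy between the minima at the two ends of the path at ωB97M-V/def2-TZVP//B3LYP-D3(BJ)/def2-SVP in the gas phase that comes to 17.8 kcal/mol. Now the climb. For the saddle point it gives a barrier in electronic energy above the minimum at the reactant end of the path at ωB97M-V/def2-TZVP//B3LYP-D3(BJ)/def2-SVP in the gas phase that comes to 78.9 kcal/mol. The blind forecast of 52.0 kcal/mol for the barrier in electronic energy above the minimum at the reactant end of the path at ωB97M-V/def2-TZVP//B3LYP-D3(BJ)/def2-SVP in the gas phase was 26.9 kcal/mol too low.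

I take the bonds to nitrogen next. C8-N2 is the new one. The optimised structure has C8-N2 at 1.53 Å at the transition state. The forecast of 2.15 Å for C8-N2 was 0.62 Å too long. Next comes C8-N2 at 1.39 Å at the product end of the path.

C1-N2 is the old one. The calculation has C1-N2 at 1.43 Å at the reactant end of the path and C1-N2 at 1.59 Å at the transition state. The forecast of 2.05 Å for C1-N2 was 0.46 Å too long. The guess that C8-N2 would be longer than C1-N2 at the saddle point does not hold: it is the shorter.

The third bond on my list is C3-C8, the one that breaks. Here I read C3-C8 at 1.52 Å at the reactant end of the path and C3-C8 at 2.01 Å at the transition state.

Lengths are done. Now I ask how far each bond has come, and for that I need a measure. The bond orders are of Wiberg's kind, in the IAO basis and the charges are IAO charges, at B3LYP-D3(BJ)/def2-SVP. The saddle point has C8-N2 with a bond order of 0.85 at the transition state, C3-C8 with a bond order of 0.49 and C1-N2 with a bond order of 0.75. I also read C1-C3 with a bond order of 1.03. The bond order of C3-C8 at the transition state, 0.49, is smaller than that of C1-N2, 0.75. I convert these to progress, one bond at a time. C8-N2 has covered 74% of the way to its product bond order at the transition state. C3-C8 has covered 51% of the way to its product bond order. C1-N2 has covered 27% of the way to its product bond order. Bond making runs ahead of bond breaking here, where the forecaster expected a rough balance. Along the path the bonds change in one stage. I note a synchronicity of 0.77 at the transition state. On average the three forming and breaking bonds stand at 51% of their change in bond order at the transition state. The blind forecast that the transition state would be central holds: the saddle point is central.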